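I start with what is drawn. The reactant is `O=C1NC[C@H]2CN12`, with labels `O=[C:7]1[NH:5][CH2:6][C@H:8]2C[N:1]12`. I see two fused rings. One is a three-membered ring that holds N1, C8 and an unlabelled methylene carbon. The other is a five-membered ring made of C7, N5, C6, C8 and N1. C7 bears the carbonyl oxygen and sits between the two nitrogens. N5 carries a hydrogen. C6 carries H6 and is joined to C8.

Now the product, `[H]/[N:5]=[CH:6]/[CH2:8]C[N:1]=[C:7]=O`. It is an open chain. N1 and C7 end up in an isocyanate group. N5 and C6 end up as an imine. The former H6 stands on C8.

I list the bonds. C8-H6 forms. C6-H6 breaks. C7-N5 breaks. C8-N1 breaks. N5-C6 rises to a double bond. C7-N1 rises to a double bond. I trace H6, C6, N5, C7, N1, C8 and back to H6. The reacting atoms form a ring of six at the transition state.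

What would one expect from this alone? The forecaster reasoned that the opening of the small ring at N1 should be the natural opening motion. It reasoned that the hydrogen shift should become favourable only once C8 had begun to change its character. The forecaster expected H6 to loosen from C6 before it binds to C8. It therefore expected a ring-opening stage and then a hydrogen-transfer stage. The forecaster judged that the hydrogen shift should be costly in itself, so that the barrier should be high despite the relief from ring opening. It expected the saddle point to sit midway, since the relief should be offset by the unfavourable migration.

Now I walk the path. I fix my terms: by bond order is meant the Wiberg bond order in the IAO basis, by charge the IAO charge. For the energies, energies are given in electronic energy at B3LYP-D3(BJ)/def2-SVP in the gas phase, unless something else is named, and a barrier is counted from the minimum at the reactant end of the path.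

Where is the top? I look at all four bonds there, and at where H6 stands between its two carbons: at 46% of the stretch of the path in which the bonds change the electronic energy at B3LYP-D3(BJ)/def2-SVP in the gas phase is 58.6 kcal/mol above the minimum at the reactant end of the path, with C8-H6 at 1.49 Å (bond order 0.32), C6-H6 at 1.27 Å (0.54), C7-N5 at 1.53 Å (0.83), C8-N1 at 2.27 Å (0.26). That point is the saddle point itself. On its place, the blind forecast that the transition state would be central holds: judged by how far the bond changes have come, the transition state is central.

How high is the climb? The calculation finds a barrier of 58.6 kcal/mol in electronic energy above the minimum at the reactant end of the path at B3LYP-D3(BJ)/def2-SVP in the gas phase. The second level gives a barrier of 62.7 kcal/mol in electronic energy above the minimum at the reactant end of the path at ωB97M-V/def2-TZVP//B3LYP-D3(BJ)/def2-SVP in the gas phase. As for the height, the blind forecast of 40.0 kcal/mol for the barrier in electronic energy above the minimum at the reactant end of the path at B3LYP-D3(BJ)/def2-SVP in the gas phase was 18.6 kcal/mol too low.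

I move on toward the product end. What to look at next is the bond between the carbonyl carbon and N5, beside the two bonds to H6. In the calculation, at 73% of the stretch of the path in which the bonds change the electronic energy at B3LYP-D3(BJ)/def2-SVP in the gas phase is 19.1 kcal/mol above the minimum at the reactant end of the path, with C8-H6 at 1.11 Å (bond order 0.88), C6-H6 at 1.93 Å (0.03), C7-N5 at 1.67 Å (0.56), C8-N1 at 2.40 Å (0.03).

Which bond is the straggler? Along the path C7-N5 lags behind C8-N1. The same question against the new bond to hydrogen: along the path C7-N5 lags behind C8-H6.

Does the path divide into parts? The blind forecast that the path would run in two stages does not hold: along the path the bonds change in one stage.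

That leaves the two bonds to H6. For their sequence, the forecast that C6-H6 would change before C8-H6 along the path has the numbers leaning in its favour: the bond orders put C6-H6 ahead, though the lead is not wide enough on every measure for a firm call.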